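`Cl[C:1]1=[CH:3][CH:2]=[CH:5]C1.O=C(C(F)(F)F)[CH:7]=[CH2:6]`

Let us start with the bonds. C1-C7 forms and C5-C6 forms; those are the two new bonds between the partners. Inside the diene, C1-C3 drops to a single bond and C2-C5 drops to a single bond, while C3-C2 rises to a double bond. In the alkene partner, C7-C6 drops to a single bond.

We write the whole step on the board as `Cl[C:1]1=[CH:3][CH:2]=[CH:5]C1.O=C(C(F)(F)F)[CH:7]=[CH2:6]>>O=C(C(F)(F)F)[C@H:7]1[C@@:1]2(Cl)C[C@H:5]([CH:2]=[CH:3]2)[CH2:6]1`. The diene is `Cl[C:1]1=[CH:3][CH:2]=[CH:5]C1`, a five-membered carbocycle with chlorine on C1. The alkene is `[CH2:6]=[CH:7]C(=O)C(F)(F)F`, where C7 bears the trifluoroacetyl group and C6 is the methylene end. C1 is joined to C7 and C5 to C6, so the chlorine-bearing carbon becomes a bridgehead next to the carbon with the ketone, and the product `O=C([C@@H]1C[C@H]2C=C[C@]1(Cl)C2)C(F)(F)F` is bicyclic. At the saddle point the reacting atoms form a ring of six atoms, the diene is s-cis, and the approach is exo.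

Now we need an energy, and with it a convention. Throughout, the level is B3LYP-D3(BJ)/def2-SVP in the gas phase and the energies are given in electronic energy, unless something else is named; a barrier is counted from the separated molecules. The saddle point and the minima on both sides are optimised at that level, and every other level we write down is a single point on those structures.

Here is what we want to know. How high is the climb from the separated molecules to this saddle point? And what does going to each of the other three levels do to that height?

We take the shifts before the heights, one level after another. We begin with the level that shares its functional name with the geometry's own: set against B3LYP-D3(BJ)/def2-SVP, B3LYP/6-31G(d)//B3LYP-D3(BJ)/def2-SVP raises the barrier, counted from the separated molecules, by 10.4 kcal/mol, both in electronic energy in the gas phase (this shift includes the effect of dropping the dispersion correction). Then we turn to the first of the two triple-zeta levels, and there, set against B3LYP-D3(BJ)/def2-SVP, M06-2X/def2-TZVP//B3LYP-D3(BJ)/def2-SVP raises the barrier, counted from the separated molecules, by 7.0 kcal/mol, both in electronic energy in the gas phase. For the remaining level, set against B3LYP-D3(BJ)/def2-SVP, ωB97M-V/def2-TZVP//B3LYP-D3(BJ)/def2-SVP raises the barrier, counted from the separated molecules, by 7.7 kcal/mol, both in electronic energy in the gas phase.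

What are the heights themselves, in the same order of levels? For this one saddle point, with the saddle point and the minima on both sides kept as optimised at B3LYP-D3(BJ)/def2-SVP, the barrier in electronic energy above the separated molecules in the gas phase comes to 2.6 kcal/mol at B3LYP-D3(BJ)/def2-SVP, 13.0 kcal/mol at B3LYP/6-31G(d), 9.6 kcal/mol at M06-2X/def2-TZVP and 10.4 kcal/mol at ωB97M-V/def2-TZVP.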